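`c1ccc([C:8]#[N+:7][CH2-:1])cc1.c1cc([C:4]#[CH:3])ccn1`

Bonds to make: C8-C3 and C1-C4, two new carbon-carbon bonds, in `c1ccc([C:8]#[N+:7][CH2-:1])cc1.c1cc([C:4]#[CH:3])ccn1>>c1ccc([C:8]2=[N:7][CH2:1][C:4](c3ccncc3)=[CH:3]2)cc1`.

As drawn, from left to right, this step is a 1,3-dipolar cycloaddition of a nitrile ylide to an alkyne.

Nothing on the drawing breaks outright. Left side, the ylide: a chain of three atoms, C8, N7 and C1. C8 carries a phenyl ring and is drawn with a triple bond to N7, which has a formal plus charge. C1 is a methylene end with two hydrogens and a formal minus charge.

Left side, the alkyne: two carbons, C3 and C4, joined by a drawn triple bond. C3 is the terminal carbon and carries one hydrogen. C4 carries a pyridine ring, attached through the ring carbon opposite the ring nitrogen.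

Right side: one neutral molecule with no formal charges. Its new ring has five atoms, four carbons and one nitrogen. The sequence around it is C8, N7, C1, C4, C3, then back to C8.

C3-C4 is a double bond on this side, and the carbon-nitrogen triple bond of the ylide is drawn as a double bond in the ring.

The pairing is specific: the methylene end C1 bonds to C4, the carbon with the pyridine ring, and C8, the carbon with the phenyl ring, bonds to C3, the carbon with the hydrogen. Each new bond therefore joins one ylide end to one alkyne carbon.

Both levels are run on one set of geometries, from B3LYP-D3(BJ)/def2-SVP; reaction energies are differences between the separate, relaxed molecules of the two sides; electronic energies in the gas phase are used throughout. From B3LYP-D3(BJ)/def2-SVP to B3LYP-D3(BJ)/def2-TZVP this step's reaction energy goes from -94.9 kcal/mol to -89.0 kcal/mol: the reaction energy shifts by +5.9 kcal/mol. In this class, with 296 steps counted, shifts run from +5.1 kcal/mol to +6.4 kcal/mol in eight cases of ten, with a median of +5.6 kcal/mol; among those counted, this step lies inside that span. As to a further step of the class, the class's rule gives that step's reaction energy at B3LYP-D3(BJ)/def2-TZVP as the one at B3LYP-D3(BJ)/def2-SVP plus 5.6 kcal/mol, with a margin of 0.8 kcal/mol, that span's farthest reach from its median; it is the shift's spread that the margin measures: how near either level comes to the true value is another matter. For this step the rule yields -94.9 kcal/mol plus 5.6 kcal/mol, that is -89.3 kcal/mol; at B3LYP-D3(BJ)/def2-TZVP the calculation gives -89.0 kcal/mol, 0.3 kcal/mol away, inside the margin. With the geometries unchanged, a better level, ωB97M-V/def2-TZVP, gives this step a reaction energy of -97.4 kcal/mol.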